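A: Every bond stays in place on both sides of this step: the azetidine ring, the pyridine ring on the carbonyl, and the fused ring system on the far ring carbon, with its amino group and two methyl groups. `Cc1c(C)nnc2sc(c(N)c21)C(NC1[CH2:3][N:5]([C:6]([c:1]2ccncc2)=[O:2])[CH2:4]1)=O`

B: What moves is C6-N5, the link from the carbonyl carbon to the azetidine nitrogen, with C3 and C4 as the ring methylene carbons beside N5.

A: What happens here is a turn around the carbon-nitrogen bond of a tertiary amide.

B: Where do the numbers come from?

A: Both energies and geometries were taken from OrbMol v2 (a neural network potential).

B: A forecaster worked from the drawing alone. The forecaster judged the two ends almost mirror-related, with the substituent on the far ring carbon well away from the amide, and looked for one barrier near a perpendicular arrangement. The cost, in that view, was the lost donation from the nitrogen lone pair into the carbonyl. The strained ring, the competing aryl group and the absence of any surroundings to stabilise the polar form all pulled the barrier below that of an ordinary dialkyl amide. Against them stood the electron-poor pyridine, which demanded stronger donation from nitrogen, and the tied-back methylenes, which left little ground-state strain to relieve. The forecaster also allowed the aryl ring some stabilisation at the saddle and expected the axis to stretch as the nitrogen pyramidalized and the partial double bond was lost.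

A: What scale do the energies sit on?

B: The measure is gas-phase electronic energy, from the starting minimum.

A: And the barrier?

B: The step takes a climb of 12.6 kcal/mol to the saddle point.

A: The barrier rests on one initial conformer.

B: How did the forecast fare?

A: The forecast of 13.0 kcal/mol for the barrier came out 0.4 kcal/mol too high.

B: And the two ends?

A: End minus start comes to -0.7 kcal/mol, and the two count as level. The drawing makes C3 and C4 equivalent: the two ends differ only in how the rest is folded.

B: What tells them apart at the carbonyl?

A: The side of O2 is held by C3 at the outset and by C4 at the finish. At the top both groups on N5 lean toward O2, one on each face of the carbonyl plane.

B: Follow the torsions for me.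

A: The torsion angle O2-C6-N5-C4 reads 52° at the top, against about 145° at the outset and about -15° at the finish. The torsion angle O2-C6-N5-C3 goes from about 15° at the outset to -49° at the top and to about -145° at the finish.

B: And the axis?

A: C6-N5 is 1.43 Å at the top, against 1.36 Å at the outset and 1.36 Å at the finish. The guess for the axis at the transition state, 1.44 Å, ended up 0.01 Å too long.

B: What does N5 do meanwhile?

A: At the top the sum of the three bond angles at N5 comes to about 320°; it is 347° at the outset and 347° at the finish. Just one of the two paths over the top was followed.

B: And the pyridine ring?

A: A turn about C6-C1 comes with the motion. C6-C1 is 1.50 Å at all three points.

B: What stands behind these values?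

A: The potential imitates ωB97M-V in def2-TZVPD.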